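`CO[C:6]1=[C:8](c2ccccn2)[CH2:3][N:7]=[N:2][CH2:1]1`

A methoxy group sits on C6 and a pyridyl group, joined through the carbon next to the pyridine nitrogen, sits on C8 of this ring: `CO[C:6]1=[C:8](c2ccccn2)[CH2:3][N:7]=[N:2][CH2:1]1`. C6 and C8 are the two ends of the one carbon-carbon double bond in the ring. Each of them has a methylene neighbour: C1 is joined to C6, and C3 is joined to C8. Both methylene carbons are bonded to nitrogen, C1 to N2 and C3 to N7, and N2 and N7 are joined by a double bond. Counting round the ring through C6, C8, C3, N7, N2 and C1 gives six atoms, four carbons and two nitrogens. The two sides of the ring differ: C1 stands next to the carbon with the methoxy group, and C3 stands next to the carbon with the pyridyl group. So the two carbon-nitrogen bonds in the ring are different bonds. No atom of the pyridine ring or of the methoxy group carries a label.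

The reaction as drawn is `CO[C:6]1=[C:8](c2ccccn2)[CH2:3][N:7]=[N:2][CH2:1]1>>CO[C:6]([C:8](c1ccccn1)=[CH2:3])=[CH2:1].[N:7]#[N:2]`. Reading across the arrow, the two ring nitrogens leave as a molecule of dinitrogen. C3-N7 breaks and C1-N2 breaks. N2-N7 rises to a triple bond. On the carbon side, C3-C8 rises to a double bond and C6-C1 rises to a double bond, while C8-C6 drops to a single bond. The product is an open chain of four carbons, C1, C6, C8 and C3, with a double bond at each end. The methoxy group and the pyridyl group stand on the two inner carbons. C1 and C3 each carry two hydrogens in the ring and still carry them as the methylene ends of the product.

How high is the barrier to opening this ring?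

Energies are electronic, at B3LYP-D3(BJ)/def2-SVP; the barrier is counted from the minimum at the reactant end of the path; each number in a solvent rests on single points at the gas-phase geometries and is set against the gas phase; 0.5 kcal/mol or less counts as about the same. The calculation gives a barrier of 10.5 kcal/mol in the gas phase for this step. With the conductor-like model, acetonitrile raises the barrier by 2.5 kcal/mol; toluene raises it by 1.4 kcal/mol. With SMD, acetonitrile raises the barrier by 3.4 kcal/mol; toluene raises it by 2.0 kcal/mol. For acetonitrile SMD leaves the barrier 0.9 kcal/mol above the conductor-like model's, the larger of the two gaps between the models. Charges are IAO charges. The labelled atoms are the ring carbons C1, C3, C6 and C8 and the ring nitrogens N2 and N7, and the bonds that change at them are C3-N7 and C1-N2, which break, C3-C8 and C6-C1, which rise to double bonds, N2-N7, which rises to a triple bond, and C8-C6, which drops to a single bond. The labelled atoms bear about as much charge, whatever its sign, at the transition state as at the reactant end of the path. Take 100 steps computed alike whose labelled atoms bear about as much charge, signs aside, at the transition state: acetonitrile in the conductor-like model lowers the barrier in 51 of them, leaves it about the same in 33 and raises it in 16; this step is among the 16 with the higher barrier; in SMD acetonitrile raises this step's barrier.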